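Read the groups off the labelled atoms in `C1COC(S[C:5]([O:4][CH2:8][CH:9]=[CH2:7])=[S:2])O1>>C1COC(S[C:5](=[O:4])[S:2][CH2:7][CH:9]=[CH2:8])O1`: an allyl group stands on O4 through its methylene C8, and O4 stands on C5, which also carries S2. The step drawn here, read from left to right, is a [3,3] rearrangement of an O-allylic thiono compound to the S-allylic thiolo compound, drawn as one step. What is the molecule on the left? Its C5 is a thiocarbonyl carbon, double-bonded to S2 and single-bonded to O4 and to a sulfur atom without a label. That sulfur is bound to a carbon of a five-membered ring, and you find this carbon between the two oxygen atoms of the ring. In the allyl group, C9 carries one hydrogen and is double-bonded to C7, a terminal carbon with two hydrogens; C8 has two hydrogens as well. And the molecule on the right? It is a carbonyl compound: C5 stands between two sulfur atoms, and the allyl group stands on S2, now bound through C7. Which bonds are new, and which are gone? S2-C7 forms and O4-C8 breaks. C5-O4 rises to a double bond and S2-C5 drops to a single bond. C8-C9 rises to a double bond and C9-C7 drops to a single bond. The comparison is of electronic energies in the gas phase; one set of geometries, optimised at B3LYP-D3(BJ)/def2-SVP, serves both levels; a reaction energy is the difference between the reactant and the product, each at its lowest located minimum. For this step the calculation gives a reaction energy of -13.5 kcal/mol at B3LYP-D3(BJ)/def2-SVP and of -14.9 kcal/mol at ωB97M-V/def2-TZVP: a shift of -1.4 kcal/mol. For this class (344 counted steps), shifts run from -1.9 kcal/mol to -0.8 kcal/mol in eight cases of ten, with a median of -1.3 kcal/mol; among those counted, this step lies inside that span. As to a further step of the class, its reaction energy at B3LYP-D3(BJ)/def2-SVP less 1.3 kcal/mol stands for the one at ωB97M-V/def2-TZVP, give or take 0.6 kcal/mol, that span's farthest reach from its median; what the margin covers is the shift's spread among the counted steps, not the error of either level. For this step the rule yields -13.5 kcal/mol less 1.3 kcal/mol, that is -14.8 kcal/mol; the value computed at ωB97M-V/def2-TZVP is -14.9 kcal/mol, a gap of 0.1 kcal/mol, inside the margin.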